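One group changes and nothing else: the ethyl group of `CCN=[N+]=[N-]` gives way to the methylsulfonyl group of `CS(=O)(=O)N=[N+]=[N-]`, and the partner stays `C#Cc1ncco1`. The ethyl reaction as drawn is `CC[N:7]=[N+:6]=[N-:8].c1coc([C:4]#[CH:3])n1>>CC[n:7]1[n:6][n:8][c:4](-c2ncco2)[cH:3]1`. Two bonds form in this step: N7-C3 and N8-C4. C3 is the alkyne carbon that carries hydrogen, C4 the one that carries the ring. The swapped group sits directly on N7, one of the atoms that takes a new bond; N8 lies at the other end of the three-nitrogen chain.

As a chemist planning this pair, I want to know three things. How high is the barrier with each group? What happens at N7-C3, the bond closest to the change, and then at N8-C4? Where does each reaction end up?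

Start with the barrier. Here the level is ωB97M-V/def2-TZVP//B3LYP-D3(BJ)/def2-SVP in the gas phase, energies are told in electronic energy and a barrier is measured from the separated molecules, save where something else is named. For this swap, going from the methylsulfonyl member to the ethyl member lowers the barrier in electronic energy above the separated molecules at ωB97M-V/def2-TZVP//B3LYP-D3(BJ)/def2-SVP in the gas phase by 2.1 kcal/mol, from 20.3 kcal/mol to 18.2 kcal/mol.

Now the transition states, with the forming bond on N7 in view. Looking at the ethyl structure, N7-C3 at the transition state of the ethyl member, 2.11 Å, is shorter than N8-C4, 2.31 Å. Turning to the methylsulfonyl structure, N7-C3 at the transition state of the methylsulfonyl member, 2.12 Å, is shorter than N8-C4, 2.28 Å. Distance is one measure of a new bond. By bond order is meant the Wiberg bond order in the IAO basis, at B3LYP-D3(BJ)/def2-SVP. How far has each new bond come in the methylsulfonyl case? N7-C3 and N8-C4 are about equally far along at the transition state of the methylsulfonyl member. Laying the two members side by side, the two members are about the same in the N7-C3 distance, the N8-C4 distance, the share of its change in bond order that N7-C3 has made and the share of its change in bond order that N8-C4 has made, all at the transition state. As for where on the path these structures sit, the calculation finds that the transition state is early in both members.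

The remaining question is the product. In both reactions it is a ring of three nitrogens and two carbons, and the group stays on N7. The reaction energy in electronic energy between the separate, relaxed molecules of the two sides at ωB97M-V/def2-TZVP//B3LYP-D3(BJ)/def2-SVP in the gas phase for the methylsulfonyl member, -68.9 kcal/mol, is higher than that for the ethyl member, -79.4 kcal/mol.

One more look at the barrier: the barrier in electronic energy above the separated molecules at B3LYP-D3(BJ)/def2-SVP in the gas phase for the ethyl member, 13.2 kcal/mol, is lower than that for the methylsulfonyl member, 14.9 kcal/mol.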